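`O=[C:7]([N:5]=[N+:3]=[N-:8])[CH2:6]CCc1ccccc1>>[N:8]#[N:3].O=[C:7]=[N:5][CH2:6]CCc1ccccc1`

`O=[C:7]([N:5]=[N+:3]=[N-:8])[CH2:6]COc1ccccc1>>[N:8]#[N:3].O=[C:7]=[N:5][CH2:6]COc1ccccc1`

The two reactions shown share their class: either one, taken from left to right as drawn, is a Curtius rearrangement.

The single change between the two structures is the group at the end of the chain: a benzyl group in the benzyl member, a phenoxy group in the phenoxy member, with a methylene carbon in the one and an oxygen in the other as the atom that links the phenyl ring to the chain. The left-hand side of each reaction is one molecule, an acyl azide, in which the carbonyl carbon C7 is bonded to the chain carbon C6 and to N5, the end of the azide chain of N5, N3 and N8. The right-hand side holds two molecules: dinitrogen, made up of N3 and N8, and an isocyanate, in which N5 stands between C7 and C6. In both reactions, C6-N5 is a new bond of the right-hand side, and C6-C7 and N5-N3 are gone. C7-N5, a single bond on the left, rises to a double bond, and N3-N8, drawn double on the left, is a triple bond on the right. The changed group stands on the methylene carbon bonded to C6 on both sides, so one carbon atom separates it from C6, and it lies further off from C7, N5, N3 and N8.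

Reaction energies are ranked with their signs, the more negative being the lower, and not ranked at 1.0 kcal/mol or less apart; the structures of reactants and products were optimised once, at B3LYP-D3(BJ)/def2-SVP, and both levels use them; the reaction energies compared are electronic ones, for the gas phase; both reaction energies are defined alike: the difference between the separate, relaxed molecules of the two sides, with the left-hand side subtracted.

Taken at M06-2X/def2-TZVP, the reaction energy is -53.0 kcal/mol in the benzyl member's case and -54.2 kcal/mol in the phenoxy member's; the two differ by 1.2 kcal/mol, with the phenoxy member the lower.

The benzyl member has a reaction energy of -52.6 kcal/mol at ωB97M-V/def2-TZVP, the phenoxy member one of -54.4 kcal/mol; the two differ by 1.8 kcal/mol, with the phenoxy member the lower.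

The difference, the phenoxy member's reaction energy less the benzyl member's, is what a formal exchange would cost or give: the phenoxy member's reaction forwards together with the benzyl member's backwards.

As the level changes, the benzyl member's reaction energy shifts by +0.4 kcal/mol, the phenoxy member's by -0.2 kcal/mol; with its sign, the difference is -1.2 kcal/mol before and -1.8 kcal/mol after the change, 0.6 kcal/mol apart.

Within the class (297 counted pairs from 203 reactions), this change of level shifts a reaction energy by 0.2 kcal/mol and the difference within a pair by 0.1 kcal/mol, median sizes; in eight pairs out of ten the difference changes by at most 0.3 kcal/mol; 143 pairs can be ranked at M06-2X/def2-TZVP, and at ωB97M-V/def2-TZVP the ranking is unchanged in 138, reversed in none and lost, as too close, in 5; that count includes this pair.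

If the pair is a new one of this class, the difference at M06-2X/def2-TZVP serves as the estimate at ωB97M-V/def2-TZVP, to within 0.3 kcal/mol eight times out of ten; of the 143 ranked pairs the ranking survives in 138; the 0.1 kcal/mol of a difference compares with 0.2 kcal/mol for a reaction energy on its own: at least double; what is measured is the change of level, not the error of either level.

For this pair the rule is off by 0.6 kcal/mol, a miss outside the 0.3 kcal/mol that covers eight pairs in ten; and the phenoxy member keeps the lower reaction energy from M06-2X/def2-TZVP to ωB97M-V/def2-TZVP.

How often such an estimate holds was counted on some computed cases of the class; for further cases it may hold less often.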